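`CCCn1c2ccccc2n[c:4]1[NH:2][C:3](=[O:5])/C=C/c1ccccc1`
`C1C2(C[C@@](C1)([C:7]([NH:11][c:12]1ccccc1[NH2:8])=[O:9])S(=[O:10])(=O)c1cc(c(OC)cc1)Cl)CCNCC2`
`c1nc(-c2[nH]c3ccccc3[n:15]2)[c:18]([C:16](=[O:14])[NH:13][c:19]2c3c(cccc3)ccc2)[nH]1`

A styryl group on the carbonyl carbon C3 and a benzimidazole on the nitrogen N2 flank the amide of `CCCn1c2ccccc2n[c:4]1[NH:2][C:3](=[O:5])/C=C/c1ccccc1`, molecule A. The benzimidazole joins N2 through its ring carbon C4, the ring nitrogen beside C4 carries a propyl chain, and H2 completes N2. The step, each time, is a turn around the bond from carbon to nitrogen of an N-aryl amide. All these amides share one skeleton: a carbonyl carbon, then a nitrogen holding a hydrogen and an aromatic ring carbon. The neural network potential OrbMol v2 provided the geometries and energies. Follow the atoms around the bond as you read each drawing. In the form it leaves C4 of molecule A stands on the side of O5, and in the form it reaches H2 does. C3-N2 of molecule A goes from 1.38 Å in the form it leaves to 1.46 Å at the saddle and to 1.39 Å in the form it reaches. A turn about C4-N2 of molecule A comes with the motion.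

A cyclopentane carbon that also carries a sulfonyl group sits on the carbonyl carbon C7 in `C1C2(C[C@@](C1)([C:7]([NH:11][c:12]1ccccc1[NH2:8])=[O:9])S(=[O:10])(=O)c1cc(c(OC)cc1)Cl)CCNCC2`, molecule B. O10 is a sulfonyl oxygen, and beyond the sulfur lies a benzene ring bearing chlorine and methoxy groups. The cyclopentane shares a spiro carbon with a piperidine. On the other side of the amide, N11 holds H11 and C12 of a benzene ring, and the ring carbon beside C12 carries an amino group with H8. O9 is the carbonyl oxygen of this amide. C12 and H11 of molecule B trade places: C12 is on the side of O9 in the form it leaves, H11 in the form it reaches. At the saddle point C7-N11 of molecule B comes to 1.44 Å; it is 1.35 Å in the form it leaves and 1.37 Å in the form it reaches. In the form it leaves H11···O10 of molecule B is 2.1 Å, at the transition state 2.2 Å, in the form it reaches 3.9 Å. The distance H8···O9 of molecule B goes from 2.0 Å in the form it leaves to 2.6 Å at the saddle and to 3.5 Å in the form it reaches. The group joined through N11-C12 of molecule B turns as well.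

A naphthalene on N13, joined through C19, and an imidazole on the carbonyl carbon C16, joined through C18, frame the amide of `c1nc(-c2[nH]c3ccccc3[n:15]2)[c:18]([C:16](=[O:14])[NH:13][c:19]2c3c(cccc3)ccc2)[nH]1`, molecule C. The imidazole carbon beside C18 bears a benzimidazole, and N15 is the ring nitrogen of that benzimidazole that carries no hydrogen. O14 is the carbonyl oxygen, and H13 sits on N13. The side of O14 of molecule C is held by C19 in the form it leaves and by H13 in the form it reaches. C16-N13 of molecule C goes from 1.35 Å in the form it leaves to 1.46 Å at the saddle and to 1.36 Å in the form it reaches. The distance H13···N15 of molecule C reads 5.2 Å at the transition state, against 1.9 Å in the form it leaves and 4.1 Å in the form it reaches. N13-C19 of molecule C turns as well on the way. C16-C18 of molecule C turns as well on the way. OrbMol v2 was fitted to ωB97M-V/def2-TZVPD.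

With the geometries in hand, how do the barriers rank? The zero is the starting form, with gas-phase electronic energy. The climb from the first drawing gives a barrier of 12.3 kcal/mol for molecule A. Each barrier comes from one starting conformer only. The second minimum of molecule A sits 2.8 kcal/mol above the first. Next on the page comes a barrier of 19.7 kcal/mol for molecule B. The end of molecule B lies 8.6 kcal/mol above the start. The last drawing has a saddle point 29.2 kcal/mol above the start for molecule C. Counted from the start, the final form of molecule C is 11.6 kcal/mol higher. One transition state was found per molecule, and others may exist. That gives your answer in a line. Ranked by rising barrier: molecule A, molecule B, molecule C. Read that order with the drawings beside you. These are different molecules, so a gap in barrier need not come from the axis alone.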